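Let us look at what sits on the reacting atoms in `[CH2:6]=[CH:3][CH:8]=[CH2:9].CO/[CH:2]=[CH:7]/[N+](=O)[O-]>>CO[C@@H:2]1[CH2:6][CH:3]=[CH:8][CH2:9][C@H:7]1[N+](=O)[O-]`: a methoxy group on C2, a nitro group on C7, and hydrogens alone on C6, C3, C8 and C9. As drawn, from left to right, this step is a Diels-Alder reaction. Partner A is `[CH2:6]=[CH:3][CH:8]=[CH2:9]`, which bears C3, C6, C8 and C9, and partner B is `CO/[CH:2]=[CH:7]/[N+](=O)[O-]`, which bears C2 and C7. We need two new bonds: C6-C2 forms and C9-C7 forms. Then C3-C8 rises to a double bond, while C6-C3, C8-C9 and C2-C7 each drop to a single bond. The ring of the product holds six carbons. The transition state we follow is exo, and its reacting atoms form a ring of six atoms.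

Before any numbers, let us hear the reasoning from the structures. The forecaster mistook C7 for the electrophilic end, which in this nitroalkene is C2, and reasoned that the nitro group would draw the electrons of partner A into C7. It reasoned that C9 should therefore approach C7 ahead of C6 reaching C2. The forecaster argued that the oxygen lone pair of the methoxy group would push charge onto C2 and resist bond formation there, but it was mistaken about that charge, which goes through the double bond onto C7. It expected a short C9-C7 and a long C6-C2 at the transition state. For the barrier it expected help from the nitro group and an offset from the methoxy group.

Now to the optimised saddle point, which has 2.10 Å for C6-C2 and 2.31 Å for C9-C7 at the transition state. The forecast of 2.65 Å for C6-C2 came out 0.55 Å too long. As for the bond to C7, the forecast of 2.05 Å for C9-C7 came out 0.26 Å too short.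

Next we turn to bond orders: bond orders are Wiberg bond orders in the IAO basis and charges are IAO charges, at B3LYP-D3(BJ)/def2-SVP. The bond order of C6-C2 at the transition state, 0.43, is larger than that of C9-C7, 0.32. Measured against the product, C6-C2 has covered 44% of the way to its product bond order at the transition state, and C9-C7 has covered 33% of the way to its product bond order. The blind forecast that C9-C7 would be further along than C6-C2 at the transition state has the numbers leaning against it: they put C6-C2 ahead, though not by enough on every measure for a firm call.

Around the ring the structure has a C3-C8 bond order of 1.38 at the transition state, a C6-C3 bond order of 1.45 and a C8-C9 bond order of 1.53. In partner B we have a C2-C7 bond order of 1.32. Where between the two ends of the path are we standing? On average the two forming bonds stand at 38% of their change in bond order, and the transition state is early. How many stages does the path have? The path has a single stage.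

How high is the climb? For the energies we agree that barriers are counted from the separated molecules; unless something else is named they are given in electronic energy, in the gas phase, at ωB97X-D/def2-TZVP//B3LYP-D3(BJ)/def2-SVP. The calculation gives a barrier of 24.1 kcal/mol in electronic energy above the separated molecules at ωB97X-D/def2-TZVP//B3LYP-D3(BJ)/def2-SVP in the gas phase. The blind forecast of 18.5 kcal/mol for the barrier in electronic energy above the separated molecules at ωB97X-D/def2-TZVP//B3LYP-D3(BJ)/def2-SVP in the gas phase came out 5.6 kcal/mol too low.

What does it cost to bend each partner into shape? The electronic distortion energy of partner A at B3LYP-D3(BJ)/def2-SVP in the gas phase, 21.5 kcal/mol, is larger than that of partner B, 15.5 kcal/mol. Set against those costs stands an electronic interaction energy of -20.6 kcal/mol between the two distorted partners at the transition state at B3LYP-D3(BJ)/def2-SVP in the gas phase.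

Where does the step end? On the far side of the saddle point we arrive at a -43.7 kcal/mol reaction energy in electronic energy between the separate, relaxed molecules of the two sides at ωB97X-D/def2-TZVP//B3LYP-D3(BJ)/def2-SVP in the gas phase.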